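The groups at the reacting atoms can be read straight off the drawn reaction: `C[CH3:4].[H]/N=[C:6](/C)[N:5](O)O>>[H]/N=[C:6](/C)[CH2:4]C.O[NH:5]O`. In this step a carbon-carbon bond forms, a hydrogen-nitrogen bond forms, a carbon-hydrogen bond breaks and a carbon-nitrogen bond breaks; the steps of its class, steps that start from two molecules, taken from a public data set and computed anew, all share this pattern of bonds between the same elements. Membership goes by the changing bonds and by which of them share an atom, not by what else the molecules bear; the largest member has 10 non-hydrogen atoms. One molecule, `C[CH3:4]`, is ethane: two methyl groups joined by a single bond, with no other group anywhere. C4 is one of its two carbons, with three hydrogens and the other methyl group as its neighbours, and H4 is one of those hydrogens. The other molecule, `[H]/N=[C:6](/C)[N:5](O)O`, is built around C6, which carries three things: a methyl group, a double bond to a nitrogen bearing one hydrogen, and a single bond to N5. N5 bears two hydroxyl groups beside C6 and has no hydrogen of its own as drawn. Both molecules are neutral, with no formal charge on any atom. In this step H4 passes from C4 to N5, and C4 takes the place of N5 on C6. C4-H4 breaks and N5-C6 breaks. C6-C4 forms and N5-H4 forms. These four atoms make up a ring of four atoms at the saddle point. In `[H]/N=[C:6](/C)[CH2:4]C`, C6 now bears an ethyl group, attached through C4. In `O[NH:5]O`, N5 now bears the former H4 beside its two hydroxyl groups. The geometries come from B3LYP-D3(BJ)/def2-SVP; the barriers, electronic energies in the gas phase, count from the separated molecules. From M06-2X/def2-TZVP to ωB97M-V/def2-TZVP this step's barrier goes from 90.1 kcal/mol to 90.6 kcal/mol: by +0.5 kcal/mol. That move has a median of 0.0 kcal/mol in its class (130 steps computed alike) and runs from -0.9 kcal/mol to +0.5 kcal/mol in eight of ten: this step lies at the upper edge of that span. A small median move, 0.0 kcal/mol: the allowance is what to mind; take the barrier at M06-2X/def2-TZVP of a next step computed alike and add the median of its class; the barrier at ωB97M-V/def2-TZVP should lie within 0.9 kcal/mol of that: it held in eight of ten or more of these steps. For this step the sum of 90.1 kcal/mol and the median is 90.1 kcal/mol; the barrier at ωB97M-V/def2-TZVP is 90.6 kcal/mol, 0.5 kcal/mol away, within the allowance; without the median the distance is 0.5 kcal/mol. The 130 steps counted include this step.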